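`C=[C:1](C=O)[N+:6]#[C-:4]`

Student: When the isocyano group in this molecule turns into a cyano group, what happens to the two bonds at C1 along the way, and how high is the climb?

Tutor: Let us begin with what the drawing shows. The reactant is `C=[C:1](C=O)[N+:6]#[C-:4]`. C1 is a vinylic carbon: it carries a double bond to a terminal methylene end, a single bond to an aldehyde group, and a single bond to N6. N6 has a formal positive charge and is triply bonded to C4, the terminal carbon with the formal negative charge. In the product, `C=[C:1](C=O)[C:4]#[N:6]`, the methylene end and the aldehyde group are where they were, but C1 now holds C4, and N6 has become the terminal atom. The formal charges are gone.

The list of changes is short. C1-C4 forms. C1-N6 breaks. The link between C4 and N6 is drawn triple on both sides, so the two-atom unit stays in one piece and changes the atom by which it holds on to C1. At the saddle point C1, C4 and N6, the reacting atoms, make a ring of three atoms.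

That leaves the open questions. How long are the two bonds at C1 at chosen places on the way? Where on the path does the transition state lie? How high is it? Does the path have one stage or several?

Two conventions come in here. For what follows, bond orders are Wiberg bond orders in the IAO basis. Also, energies are given in electronic energy at B3LYP-D3(BJ)/def2-SVP in the gas phase, unless something else is named, and a barrier is counted from the minimum at the reactant end of the path.

Now walk from the reactant end. Look at the distance from C1 to the terminal carbon, and at how much bond remains to nitrogen: at 24% of the stretch of the path in which the bonds change the electronic energy at B3LYP-D3(BJ)/def2-SVP in the gas phase is 29.8 kcal/mol above the minimum at the reactant end of the path, with C1-C4 at 2.03 Å (bond order 0.17), C1-N6 at 1.48 Å (0.87).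

Next, ask where each of the two bonds reaches the midpoint of its change. In the calculation, C1-C4 is half changed at 53% of the stretch of the path in which the bonds change, and C1-N6 is half changed at 55% of that stretch.

Where is the top? The answer from the computed path is that the transition state lies at 60% of that stretch. As for its character, judged by how far the bond changes have come, the transition state is central. On the number of stages, the path runs in one stage.

How high is the top? For the saddle point the calculation finds a barrier of 42.0 kcal/mol in electronic energy above the minimum at the reactant end of the path at B3LYP-D3(BJ)/def2-SVP in the gas phase. Single-point energies on the same geometries yield a barrier of 36.6 kcal/mol in electronic energy above the minimum at the reactant end of the path at ωB97M-V/def2-TZVP//B3LYP-D3(BJ)/def2-SVP in the gas phase.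

Finally, go to the product end of the stretch. Look again at the same two distances from C1, and at the energy that the molecule still carries there: at 97% of the stretch of the path in which the bonds change the electronic energy at B3LYP-D3(BJ)/def2-SVP in the gas phase is 21.0 kcal/mol above the minimum at the reactant end of the path, with C1-C4 at 1.49 Å (bond order 0.99), C1-N6 at 2.21 Å (0.05).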